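Look at the two molecules as drawn before you think of any energy. The dipole `[CH:3]#[N+:7][O-:6]` has three reacting atoms in a row: C3, which carries one hydrogen, then N7 with a formal positive charge, then O6 with a formal negative charge. Its partner `COC(=O)[C:2]1=[CH:8]CCC1=O` is a five-membered ring that holds the C8-C2 double bond. What sits on C2? The methyl ester group, and right beside it in the ring the ketone carbon. C8 carries a hydrogen and a ring methylene group. In the product `COC(=O)[C@@:2]12[O:6][N:7]=[CH:3][C@@H:8]1CCC2=O` the new bond C3-C8 forms and the new bond O6-C2 forms, so a second five-membered ring is joined to the carbocycle.

How high is the climb likely to be? The forecaster reasoned that the ester and the ketone on C2 would pair the two partners favourably in electronic terms, which should keep the barrier down. It thought that making a quaternary centre at C2 next to the carbonyl groups would add some resistance. For the reaction energy, the forecaster argued that the trade of two pi bonds for two sigma bonds should release a great deal of energy, and that lost conjugation and the ring fusion would take some of it back.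

Now you need a convention: what follows is electronic energy at ωB97M-V/def2-TZVP on geometries from B3LYP-D3(BJ)/def2-SVP in the gas phase wherever nothing else is named, with each barrier counted from the separated molecules. For this saddle point the calculation gives a barrier in electronic energy above the separated molecules at ωB97M-V/def2-TZVP//B3LYP-D3(BJ)/def2-SVP in the gas phase that comes to 13.4 kcal/mol. On the height of the climb, the blind forecast of 13.0 kcal/mol for the barrier in electronic energy above the separated molecules at ωB97M-V/def2-TZVP//B3LYP-D3(BJ)/def2-SVP in the gas phase came out 0.4 kcal/mol too low, which counts as a hit. Across the whole step you have a -41.7 kcal/mol reaction energy in electronic energy between the separate, relaxed molecules of the two sides at ωB97M-V/def2-TZVP//B3LYP-D3(BJ)/def2-SVP in the gas phase. The blind forecast of -42.0 kcal/mol for the reaction energy in electronic energy between the separate, relaxed molecules of the two sides at ωB97M-V/def2-TZVP//B3LYP-D3(BJ)/def2-SVP in the gas phase came out 0.3 kcal/mol too low, which counts as a hit.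

Is that the only number you can call the barrier? Walk through the kinds of energy. With the vibrations at rest included, going from electronic energy to electronic energy with zero-point energy at B3LYP-D3(BJ)/def2-SVP in the gas phase raises the barrier, counted from the separated molecules, by 1.5 kcal/mol. The enthalpy of activation is the enthalpy of the transition state minus that of the starting point, thermal energy included. Here going from electronic energy to enthalpy at B3LYP-D3(BJ)/def2-SVP in the gas phase moves the barrier, counted from the separated molecules, by 0.5 kcal/mol, which counts as about the same. The next kind on the list appears as a barrier in free energy (harmonic, 1 atm) above the separated molecules at ωB97M-V/def2-TZVP//B3LYP-D3(BJ)/def2-SVP in the gas phase that comes to 26.5 kcal/mol. Change the handling of the soft vibrations and you find a barrier in free energy (low modes after Grimme, 1 atm) above the separated molecules at ωB97M-V/def2-TZVP//B3LYP-D3(BJ)/def2-SVP in the gas phase that comes to 26.6 kcal/mol. Change the standard state and you read a barrier in free energy (harmonic, 1 M) above the separated molecules at ωB97M-V/def2-TZVP//B3LYP-D3(BJ)/def2-SVP in the gas phase that comes to 24.6 kcal/mol.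

And from where do you count? The two partners can meet in a complex, and from that zero the same saddle point has a barrier in electronic energy above the complex of the two partners at ωB97M-V/def2-TZVP//B3LYP-D3(BJ)/def2-SVP in the gas phase that comes to 17.2 kcal/mol.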